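`FC(F)[C:2]#[N+:1][S-:4].FC(F)(F)[C:9]#[CH:5]>>FC(F)[c:2]1[n:1][s:4][cH:5][c:9]1C(F)(F)F`

`Fc1ccccc1[C:2]#[N+:1][S-:4].FC(F)(F)[C:9]#[CH:5]>>Fc1ccccc1-[c:2]1[n:1][s:4][cH:5][c:9]1C(F)(F)F`

Read from left to right, both reactions drawn here are of one class: each is a 1,3-dipolar cycloaddition of a nitrile sulfide to an alkyne.

The single change between the two structures is the group on C2: the difluoromethyl member carries a difluoromethyl group on that carbon, and the 2-fluorophenyl member carries a benzene ring with a fluorine on the ring carbon next to the one bonded to C2. Everything else in the two drawings is identical. Each nitrile sulfide is a chain of three atoms, C2, N1 and S4, with a carbon-nitrogen triple bond, a formal positive charge on N1 and a formal negative charge on S4. The partner in both reactions is one terminal alkyne, whose triple bond C9-C5 has a hydrogen on C5 and a trifluoromethyl group on C9.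

In both reactions two bonds form, C2-C9 and S4-C5, and no bond breaks as drawn. C2-N1 and C9-C5, both triple in the reactants, become bonds of the new ring. The changed group therefore sits directly on a reacting atom, C2, which acquires the new bond to C9, and the atoms of the group itself take part in none of these bond changes. Each product is an isothiazole, a ring of five atoms running C2, N1, S4, C5, C9, with nitrogen and sulfur adjacent. In it, C5 keeps its hydrogen, C9 keeps the trifluoromethyl group, and C2 keeps the group that distinguishes the two members.

A gap is called only where it is larger than 1.0 kcal/mol; the geometries come from B3LYP-D3(BJ)/def2-SVP for both levels; both members' barriers are counted from the separated molecules; the barriers are told in electronic energy, in the gas phase. At M06-2X/def2-TZVP, the difluoromethyl member has a barrier of 6.5 kcal/mol and the 2-fluorophenyl member one of 8.5 kcal/mol; the difluoromethyl member's is the lower by 2.0 kcal/mol. For the difluoromethyl member the barrier at ωB97M-V/def2-TZVP is 5.3 kcal/mol, for the 2-fluorophenyl member it is 6.3 kcal/mol, a gap of 1.0 kcal/mol: too close to call. The difluoromethyl member's barrier moves by -1.2 kcal/mol from M06-2X/def2-TZVP to ωB97M-V/def2-TZVP, the 2-fluorophenyl member's by -2.2 kcal/mol; taken as the 2-fluorophenyl member's barrier less the difluoromethyl member's, the gap is +2.0 kcal/mol at M06-2X/def2-TZVP and +1.0 kcal/mol at ωB97M-V/def2-TZVP, a move of 1.0 kcal/mol. Taking the counted pairs of the class together, 363 pairs of 281 reactions, barriers move by 1.9 kcal/mol in the median, gaps by 0.1 kcal/mol, each taken without its sign; in eight of ten pairs the gap moves by 0.4 kcal/mol at most; among the 131 pairs with a called gap at M06-2X/def2-TZVP the order is the same at ωB97M-V/def2-TZVP for 108, the other way round for none and too close to call for 23; the count holds this pair too. When a further pair of the class is taken up, the gap at ωB97M-V/def2-TZVP is estimated as the gap at M06-2X/def2-TZVP, plus or minus 0.4 kcal/mol in eight cases of ten; a barrier by itself moves by 1.9 kcal/mol in the median, at least twice as far as a gap (0.1 kcal/mol); the 0.4 kcal/mol comes from the spread of the gaps' moves and holds nothing of the error of either level. For this pair the gap's move is 1.0 kcal/mol: beyond the 0.4 kcal/mol of eight in ten; the difluoromethyl member has the lower barrier at M06-2X/def2-TZVP; at ωB97M-V/def2-TZVP the two are too close to call.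

How often such an estimate holds was counted on some computed cases of the class; for further cases it may hold less often.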